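`CC(=O)[C:5]1=[C:2](C)[CH2:1][S:9](=O)(=O)[CH2:7]1>>CC(=O)[C:5]([C:2](C)=[CH2:1])=[CH2:7].O=[S:9]=O`

`CO[C:5]1=[C:2](C)[CH2:1][S:9](=O)(=O)[CH2:7]1>>CO[C:5]([C:2](C)=[CH2:1])=[CH2:7].O=[S:9]=O`

Each of the two reactions drawn here, read from left to right, is a cheletropic loss of sulfur dioxide from a 3-sulfolene to a diene.

What stays the same in the acetyl member and the methoxy member is the ring: five atoms, joined in the sequence C1, C2, C5, C7, S9 and closed by the bond between S9 and C1. In both, a double bond links C2 and C5, the methylene carbons C1 and C7 flank S9, S9 carries two oxygen atoms, and C2 bears a methyl group. The bonds C1-S9 and C7-S9 break, and no bond forms. In the carbon chain that remains, C1-C2 rises to a double bond, C5-C7 rises to a double bond, and C2-C5 drops to a single bond.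

The one group that differs stands on C5. In the acetyl member, C5 carries the carbonyl carbon of an acetyl group; in the methoxy member, it carries the oxygen atom of a methoxy group. C5 holds no bond to S9, so this group sits on neither breaking bond; C5 is bonded to C7, one end of C7-S9. Each reaction gives sulfur dioxide, made up of S9 and its two oxygen atoms, and an open-chain diene with its double bonds at C1-C2 and C5-C7, the methyl group on C2 and the varied group on C5.

All barriers here are electronic energies from one level, B3LYP-D3(BJ)/def2-SVP; either member's barrier starts from the reactant at its lowest located minimum; gaps of 1.0 kcal/mol or less are left uncalled; the energies in both media rest on the geometries optimised in the gas phase.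

In the gas phase one finds a barrier of 21.1 kcal/mol for the acetyl member and of 17.9 kcal/mol for the methoxy member: the methoxy member has the lower one, by 3.2 kcal/mol.

The acetyl member comes to a barrier of 22.4 kcal/mol in a conductor-like polarizable continuum model of toluene, the methoxy member to one of 18.1 kcal/mol; the gap is 4.3 kcal/mol, and the lower barrier is the methoxy member's.

Going from the gas phase to the conductor-like model of toluene, the barrier of the acetyl member moves by +1.3 kcal/mol, that of the methoxy member by +0.2 kcal/mol; the methoxy member's barrier less the acetyl member's makes a gap of -3.2 kcal/mol before the change and of -4.3 kcal/mol after, a move of 1.1 kcal/mol.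

Over 397 counted pairs, made of 293 reactions of this class, 0.6 kcal/mol is the median size of a barrier's move and 0.4 kcal/mol that of a gap's; eight of ten gaps move by 0.8 kcal/mol or less; 225 of the pairs have a gap that is called in the gas phase: in the conductor-like model of toluene the order is kept in 197 of these, turned round in none and too close to call in 28; this pair is one of those counted.

Turning to a further pair of the class, the gap in the conductor-like model of toluene is usually found within 0.8 kcal/mol of the gap in the gas phase; a single barrier moves further, though by less than twice as much: 0.6 kcal/mol in the median against 0.4 kcal/mol; these numbers leave aside how near the continuum model comes to the truth.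

This pair's gap moves by 1.1 kcal/mol, beyond the 0.8 kcal/mol that eight of ten keep; the methoxy member has the lower barrier in the gas phase and in the conductor-like model of toluene alike: the order holds.

How often such an estimate holds was counted on some computed cases of the class; for further cases it may hold less often.

With the geometries unchanged, a better level, ωB97M-V/def2-TZVP, gives gas-phase barriers of 34.8 kcal/mol for the acetyl member and 31.4 kcal/mol for the methoxy member.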